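In `C[Si](C)(C)[c:1]1nc[cH:5][n:3][n:4]1` the trimethylsilyl group stands on C1, which is bonded to N4, while C5 carries a hydrogen and is bonded to N3. In `[CH:9]#[C:2]Br` the bromine stands on C2 and a hydrogen on C9. The step as drawn is `C[Si](C)(C)[c:1]1nc[cH:5][n:3][n:4]1.Br[C:2]#[CH:9]>>C[Si](C)(C)[c:1]1nc[cH:5][c:2](Br)[cH:9]1.[N:3]#[N:4]`. C1-C9 and C5-C2 are the new bonds, so the carbon with the silyl group meets the hydrogen-bearing end of the alkyne, and the bromine-bearing end meets C5. C1-N4 and N3-C5 break, and N3 and N4 leave as `N#N`.

As drawn, from left to right, this step is a Diels-Alder reaction of a triazine or pyridazine with an alkyne in which dinitrogen leaves in the same kinetic step. From the saddle point the path followed at this level leads down to the aromatic ring and dinitrogen and passes the bicyclic adduct's geometry without stopping at a minimum.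

The saddle point and the minima on both sides were optimised at B3LYP-D3(BJ)/def2-SVP, and every other level named here is a single point on those geometries. How high is the barrier at the level of the optimisation? Energies are given in electronic energy at B3LYP-D3(BJ)/def2-SVP in the gas phase and a barrier is counted from the separated molecules, unless something else is named. The calculation gives an 18.9 kcal/mol barrier at B3LYP-D3(BJ)/def2-SVP in the gas phase, in electronic energy, above the separated molecules.

And what does the whole step come to, from the reactants to the pyridine ring and dinitrogen? For the whole step there stands a -106.7 kcal/mol reaction energy at B3LYP-D3(BJ)/def2-SVP in the gas phase, in electronic energy, between the separate, relaxed molecules of the two sides.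

What does B3LYP-D3(BJ)/def2-TZVP give? On those geometries the calculation comes to a 21.7 kcal/mol barrier at B3LYP-D3(BJ)/def2-TZVP//B3LYP-D3(BJ)/def2-SVP in the gas phase, in electronic energy, above the separated molecules. The two sides of the step are separated by a -106.7 kcal/mol reaction energy at B3LYP-D3(BJ)/def2-TZVP//B3LYP-D3(BJ)/def2-SVP in the gas phase, in electronic energy, between the separate, relaxed molecules of the two sides. In electronic energy in the gas phase, the change from B3LYP-D3(BJ)/def2-SVP to B3LYP-D3(BJ)/def2-TZVP//B3LYP-D3(BJ)/def2-SVP raises the barrier, counted from the separated molecules, by 2.8 kcal/mol.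

What of PBE0-D3(BJ)/def2-SVP, which keeps the basis set of the optimisation? Here the saddle point stands at a 16.7 kcal/mol barrier at PBE0-D3(BJ)/def2-SVP//B3LYP-D3(BJ)/def2-SVP in the gas phase, in electronic energy, above the separated molecules. The step as a whole has a -107.9 kcal/mol reaction energy at PBE0-D3(BJ)/def2-SVP//B3LYP-D3(BJ)/def2-SVP in the gas phase, in electronic energy, between the separate, relaxed molecules of the two sides. In electronic energy in the gas phase, the change from B3LYP-D3(BJ)/def2-SVP to PBE0-D3(BJ)/def2-SVP//B3LYP-D3(BJ)/def2-SVP lowers the barrier, counted from the separated molecules, by 2.2 kcal/mol.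

Next, what does ωB97X-D/def2-SVP say? On those geometries the calculation yields a 23.7 kcal/mol barrier at ωB97X-D/def2-SVP//B3LYP-D3(BJ)/def2-SVP in the gas phase, in electronic energy, above the separated molecules. Its figure for the whole step is a -107.8 kcal/mol reaction energy at ωB97X-D/def2-SVP//B3LYP-D3(BJ)/def2-SVP in the gas phase, in electronic energy, between the separate, relaxed molecules of the two sides. In electronic energy in the gas phase, the change from B3LYP-D3(BJ)/def2-SVP to ωB97X-D/def2-SVP//B3LYP-D3(BJ)/def2-SVP raises the barrier, counted from the separated molecules, by 4.8 kcal/mol.

And with the other basis set, at ωB97X-D/def2-TZVP? The saddle point now has a 26.5 kcal/mol barrier at ωB97X-D/def2-TZVP//B3LYP-D3(BJ)/def2-SVP in the gas phase, in electronic energy, above the separated molecules. Across the whole step comes a -107.6 kcal/mol reaction energy at ωB97X-D/def2-TZVP//B3LYP-D3(BJ)/def2-SVP in the gas phase, in electronic energy, between the separate, relaxed molecules of the two sides. In electronic energy in the gas phase, the change from B3LYP-D3(BJ)/def2-SVP to ωB97X-D/def2-TZVP//B3LYP-D3(BJ)/def2-SVP raises the barrier, counted from the separated molecules, by 7.6 kcal/mol.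

One level remains: what does M06-2X/def2-TZVP give for this saddle point? On the same geometries it comes out at a 24.0 kcal/mol barrier at M06-2X/def2-TZVP//B3LYP-D3(BJ)/def2-SVP in the gas phase, in electronic energy, above the separated molecules. For the step from end to end it has a -107.3 kcal/mol reaction energy at M06-2X/def2-TZVP//B3LYP-D3(BJ)/def2-SVP in the gas phase, in electronic energy, between the separate, relaxed molecules of the two sides. In electronic energy in the gas phase, the change from B3LYP-D3(BJ)/def2-SVP to M06-2X/def2-TZVP//B3LYP-D3(BJ)/def2-SVP raises the barrier, counted from the separated molecules, by 5.1 kcal/mol.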